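Which bonds, by their labels, have to be made and broken in `CCN[CH2:3][C:8]#[N:9]>>CCN[CH2:3][N+:9]#[C-:8]`? C3-N9 forms and C3-C8 breaks. In this step, as in every member of its class, a carbon-nitrogen bond forms and a carbon-carbon bond breaks; the members are steps that start from one molecule, all from two public data sets and recomputed here. The sorting looks at the changing bonds and at which of them share an atom, at nothing beyond in the molecule; the members hold up to 10 non-hydrogen atoms.

What are you looking at on the reactant side? This molecule is a nitrile and also a secondary amine. Read it from the ethyl end: the two carbons of the ethyl group, then the amine nitrogen with its one hydrogen, then the methylene carbon C3, then the cyano group. In that cyano group C8 is the carbon and N9 the terminal nitrogen, and a triple bond joins them. What does C3 carry? Two hydrogens, the amine nitrogen and C8. And how many neighbours do the other two reacting atoms have? C8 has two, C3 and N9, while N9 has one, C8.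

And the product? It is an isocyanide, an isomer of the reactant. The new bond is C3-N9. N9 now bears C3 and C8 and a formal positive charge, and C8 is the terminal atom, with a formal negative charge. C3 now carries N9 where the reactant has C8. The molecule as a whole is neutral.

In this class one molecule passes through the saddle point; its barriers here are measured from the minimum at the reactant end of the path, at B3LYP-D3(BJ)/def2-SVP, on that level's own geometries and harmonic frequencies, the gas ideal at 1 atm, 298.15 K. A Gibbs free energy of activation adds to the electronic barrier the changes in zero-point energy, thermal enthalpy and, times minus the temperature, entropy. This step's barrier is 47.6 kcal/mol in electronic energy and 45.4 kcal/mol in free energy: a correction of -2.2 kcal/mol. -0.7 kcal/mol is the entropy term by itself: translation and nearly all rotation of the single molecule carry through to the saddle point unchanged. 250 steps of the class are counted: their median correction is -2.0 kcal/mol, and four of five run from -3.3 kcal/mol to -1.3 kcal/mol; this step's correction lies inside that range. With only the electronic barrier of a further step in hand: take off 2.0 kcal/mol, keep 1.3 kcal/mol as margin; at least four of five counted steps lay inside. What the median correction gives here, 45.6 kcal/mol, misses the computed 45.4 kcal/mol by 0.2 kcal/mol: inside the margin.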